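How high is the barrier in `C/[C:4](N)=[N:1]\[C:6](N)=[C:7](/C)N>>C[C:4]1(N)[N:1]=[C:6](N)[C:7]1(C)N`, and where on the path does its transition state lie?

Let us take this slowly and begin with the drawing, before any energy. Read the left side as a chain of four atoms: C4, N1, C6 and C7. C4 carries a methyl group and an amino group, and a double bond joins it to N1. N1 bears no substituent of its own, and a single bond links it to C6. C6 carries one amino group, and a double bond joins it to C7. C7, at the other end of the chain, carries a methyl group and an amino group. So the two ends of the chain look alike: each has one methyl group and one amino group. In all there are three amino groups and two methyl groups, and each stays on its carbon on the right side of the drawing.

Now read the right side. The same four atoms make up a four-membered ring. The new bond C4-C7 closes it, and that is the one bond that forms. The other changes are changes of order: C6-C7 drops to a single bond, C4-N1 drops to a single bond, and C6-N1 rises to a double bond. Nothing breaks outright. The two double bonds of the chain have become one, and C4 and C7 each end up with four single bonds.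

Here is what could be expected from the structures alone. The forecaster reasoned that the amino groups would hold the open chain in one extended delocalised system and that closing the ring would destroy it. It argued that the product would keep only a short conjugated stretch across N1 and C6. The forecaster concluded that the product would lie well above the reactant. It judged that a step this uphill should have a late transition state. The forecaster expected one concerted closure with no intermediate and a path in one stage. It reasoned that the four-membered ring, the lost delocalisation and the substituted ends of the forming bond would all add to the barrier.

Now follow the atoms along the path. What follows is electronic energy at B3LYP-D3(BJ)/def2-SVP in the gas phase wherever nothing else is named, with each barrier counted from the minimum at the reactant end of the path. The bond orders are of Wiberg's kind, in the IAO basis and the charges are IAO charges. Look at the two chain ends, C4 and C7, the atoms of the new bond. At 1% of the stretch of the path in which the bonds change the electronic energy at B3LYP-D3(BJ)/def2-SVP in the gas phase is 17.3 kcal/mol above the minimum at the reactant end of the path, with C4-C7 at 2.63 Å (bond order 0.08).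

Next, move on to the top of the climb. Where does the transition state lie? The transition state lies at 50% of the stretch of the path in which the bonds change. The climb comes out as a barrier of 30.5 kcal/mol in electronic energy above the minimum at the reactant end of the path at B3LYP-D3(BJ)/def2-SVP in the gas phase. Beside it stands a barrier of 30.9 kcal/mol in electronic energy above the minimum at the reactant end of the path at ωB97M-V/def2-TZVP//B3LYP-D3(BJ)/def2-SVP in the gas phase. Look once more at the same two atoms, C4 and C7. At 50% of the stretch of the path in which the bonds change the electronic energy at B3LYP-D3(BJ)/def2-SVP in the gas phase is 30.5 kcal/mol above the minimum at the reactant end of the path, with C4-C7 at 2.19 Å (bond order 0.39).

The point at 50% of that stretch is not the path's end: its energy stands 18.1 kcal/mol above the minimum at the product end of the path. For the step as a whole, the calculation arrives at a reaction energy in electronic energy between the minima at the two ends of the path at B3LYP-D3(BJ)/def2-SVP in the gas phase that comes to 12.4 kcal/mol.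

The blind forecast of 40.0 kcal/mol for the barrier in electronic energy above the minimum at the reactant end of the path at B3LYP-D3(BJ)/def2-SVP in the gas phase lies 9.5 kcal/mol over the calculated value. On the position of the saddle point, the blind forecast that the transition state would be late does not hold: judged by how far the bond changes have come, the transition state is central. For the course of the bond changes, the forecast that the path would run in one stage holds: along the path the bonds change in one stage.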